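The question is which bonds change in the step `O=[C:6]=[CH:9]/[CH:2]=[C:4](/c1ccc(Br)cc1)[CH:5]=[CH2:3]>>O=[C:6]1[CH2:3][CH:5]=[C:4](c2ccc(Br)cc2)[CH:2]=[CH:9]1` and what barrier the calculation gives for it.

C6 is the carbonyl carbon of a ketene unit: it holds the oxygen by one double bond and C9 by a second. C9 bears one hydrogen and is joined by a single bond to C2, which also bears one hydrogen and is doubly bonded to C4. C4 carries no hydrogen. It bears the bromophenyl group, a benzene ring with bromine para to the point of attachment, and a vinyl group, whose inner carbon is C5 and whose methylene end is C3. Across the C2-C4 double bond, the configuration as drawn places C9 and C5 on the same side, with the bromophenyl group opposite C9.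

The open chain therefore runs C6, C9, C2, C4, C5, C3, with the ketene carbon at one end and the methylene carbon at the other. Joining these two ends closes a ring, and the product ring holds six carbons: C6, C3, C5, C4, C2 and C9. C6-C3 is the new bond. One bond forms, none breaks, and no hydrogen changes its carbon. The remaining changes run around the chain. C6-C9 drops to a single bond, C2-C4 drops to a single bond, and C5-C3 drops to a single bond. C9-C2 rises to a double bond, and C4-C5 rises to a double bond. The three carbon-carbon double bonds of the chain thus become two in the ring, and the new ring bond takes the place of the third. The carbon-oxygen double bond stands in both structures, now as a ring ketone. C3 is a ring methylene between C6 and C5, and the bromophenyl group stays on C4. The product is a cyclohexadienone.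

No structure was relaxed in a solvent: each number there rests on single points at the gas-phase geometries and is set against the gas phase; energies are electronic, at B3LYP-D3(BJ)/def2-SVP, the barrier counted from the minimum at the reactant end of the path; 0.5 kcal/mol or less counts as about the same. The calculation gives a barrier of 6.8 kcal/mol in the gas phase. For acetonitrile, the conductor-like model lowers the barrier by 0.4 kcal/mol; SMD lowers it by 0.7 kcal/mol: the first counts as about the same as in the gas phase. For toluene, the conductor-like model lowers the barrier by 0.2 kcal/mol; SMD lowers it by 0.5 kcal/mol: both count as about the same as in the gas phase. Acetonitrile and toluene leave the barrier about where the other does, 0.2 kcal/mol apart, both in the conductor-like model. By charge is meant the IAO charge. The labelled atoms are the six chain carbons C6, C9, C2, C4, C5 and C3, and at them C6-C3 is the new bond, C9-C2 and C4-C5 rise to double bonds, and C6-C9, C2-C4 and C5-C3 drop to single bonds. At the transition state the labelled atoms bear about as much charge, signs aside, as at the reactant end of the path. In every 100 steps computed alike whose labelled atoms bear about as much charge, signs aside, at the transition state, acetonitrile in the conductor-like model lowers the barrier in 48, raises it in 17 and leaves it about the same in 35: this step belongs to the 35 with about the same barrier; in SMD acetonitrile lowers this step's barrier.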